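Faced with `[C@H]1([N:7](CCC[CH2:3][Br:6])[C@H](c2ccc[nH]2)[C@H](S(=O)(=O)[C@H]1C(=O)OCC)C(OCC)=O)c1[nH]ccc1>>C1C[CH2:3][N+:7]2(C1)[C@@H]([C@H](S([C@H]([C@@H]2c1[nH]ccc1)C(OCC)=O)(=O)=O)C(=O)OCC)c1[nH]ccc1.[Br-:6]`, the forecaster reasoned that a neutral molecule would here become an ion pair. The change drawn is a ring closure in which an amine displaces bromide from its own chain.

What do the drawn structures fix before anything is estimated? The reactant carries a four-carbon arm on N7, and that arm ends in C3 and Br6. N7-C3 forms and C3-Br6 breaks. The ring that holds N7 also holds the sulfone sulfur and two carbons bearing ester groups.

What would the charge separation cost? The forecaster reasoned that nothing would shield the developing charges in the gas phase. This step should therefore be costly.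

What can the attacking atom offer? The forecaster judged N7 a weakened nucleophile, with pyrrolyl-bearing carbons on both sides and the sulfone and ester groups just beyond them. What might ease the closure? The forecaster reasoned that a five-membered closure would freeze only a few rotors. The main relief should come from the two pyrrole hydrogens next to N7. The forecaster expected them to point toward the departing bromide in a weak contact. That contact should steady the growing negative charge. The forecaster concluded that this help would lower the barrier without removing it.

And the geometry? The forecaster pictured a late, ion-pair-like transition state tempered by that help. It expected C3-Br6 to be strongly stretched and N7-C3 to be fairly short.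

Each of these claims needs a number, and each number needs a stated origin. The source of both geometries and energies is OrbMol v2 (a neural network potential). Energies are gas-phase free energy (298 K, 1 atm, Grimme's treatment of low modes), measured from the minimum on the reactant side.

What separates the two sides of the drawn step? The calculation assigns a 4.8 kcal/mol reaction energy, between the minima at either end, where the products stay together as an ion pair. How high is the saddle point itself? The step has a barrier of 27.5 kcal/mol. The blind guess of 24.0 kcal/mol for the barrier turned out 3.5 kcal/mol too low. A single initial conformer underlies the barrier.

Which measure can describe the changing bonds? The Wiberg bond orders are those of GFN2-xTB. The computed saddle point has an N7-C3 bond order of 0.34 in the transition state and a C3-Br6 bond order of 0.53.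

What do the distances say? For the bond that breaks, the calculation pairs C3-Br6 at 1.95 Å at the path's reactant end with C3-Br6 measuring 2.52 Å at the saddle. The guess of 2.55 Å for C3-Br6 came out 0.03 Å too long. For the bond that forms, it pairs N7-C3 at 1.52 Å at the path's end with N7-C3 of length 2.01 Å at the saddle point. The guess of 2.10 Å for N7-C3 proved 0.09 Å too long. The potential mimics ωB97M-V in def2-TZVPD. The uphill reaction energy belongs to the gas phase. A polar solvent stabilises the ammonium and bromide ions, and there such a ring closure runs downhill.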